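How high is the barrier of the step `COc1ccc([C:5]2=[CH:4][C:6](=[O:9])[C:8](=[O:3])[N:1]2C)cc1>>COc1ccc(/[C:5]([CH:4]=[C:6]=[O:9])=[N:1]\C)cc1.[C-:8]#[O+:3]`, and what does the number quoted for it depend on?

The bonds that have to change come straight from the structures. N1-C8 and C8-C6 break, and no bond forms between atoms that were unbonded. The reactant holds a five-membered ring with a methyl group on its nitrogen and a methoxyphenyl group on the neighbouring carbon. C8 bears O3 and is bonded to N1 and C6, so the loss of both ring bonds sets C8 free with its oxygen as `[C-]#[O+]`. The drawn bonds in the remaining chain shift as well: N1-C5 rises to a double bond, C4-C5 drops to a single bond and C6-C4 rises to a double bond. What remains is the open chain `C/[N:1]=[C:5](/[CH:4]=[C:6]=[O:9])c1ccc(OC)cc1`, in which C6 keeps O9.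

As drawn, from left to right, this step is a loss of carbon monoxide from a pyrrole-2,3-dione to an imidoylketene.

Three things stay open. How high does the saddle point lie above the reactant? How far does that height move when another level of theory is applied to the same structures? And where does the step end on the energy scale?

A barrier is a number only once its kind of energy, its zero, its level and its medium are named. Unless something else is named, an energy here is an electronic energy at ωB97M-V/def2-TZVP on geometries from B3LYP-D3(BJ)/def2-SVP in the gas phase, and a barrier is counted from the reactant at its lowest located minimum. For this step the calculation finds a 43.7 kcal/mol barrier in electronic energy above the reactant at its lowest located minimum at ωB97M-V/def2-TZVP//B3LYP-D3(BJ)/def2-SVP in the gas phase.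

That is one number for one saddle point. On the geometries optimised at B3LYP-D3(BJ)/def2-SVP, the saddle point's and those of the minima on both sides, the barrier in electronic energy above the reactant at its lowest located minimum in the gas phase comes to 46.0 kcal/mol at B3LYP-D3(BJ)/def2-SVP, 53.7 kcal/mol at PBE0-D3(BJ)/def2-SVP, 51.7 kcal/mol at ωB97X-D/def2-SVP, 47.0 kcal/mol at ωB97X-D/def2-TZVP and 43.7 kcal/mol at ωB97M-V/def2-TZVP. Each value can also be read as a shift from the level that supplied the geometries. Taking that level as the reference, going from B3LYP-D3(BJ)/def2-SVP to PBE0-D3(BJ)/def2-SVP//B3LYP-D3(BJ)/def2-SVP, in electronic energy in the gas phase, raises the barrier, counted from the reactant at its lowest located minimum, by 7.7 kcal/mol. Likewise, going from B3LYP-D3(BJ)/def2-SVP to ωB97X-D/def2-SVP//B3LYP-D3(BJ)/def2-SVP, in electronic energy in the gas phase, raises the barrier, counted from the reactant at its lowest located minimum, by 5.8 kcal/mol.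

The last question is where the step leads, from the ring to the open chain and the carbon monoxide. The step has a reaction energy of 39.1 kcal/mol in electronic energy between the minima at the two ends of the path at B3LYP-D3(BJ)/def2-SVP in the gas phase. The path shows a reaction energy of 30.0 kcal/mol in electronic energy between the minima at the two ends of the path at ωB97M-V/def2-TZVP//B3LYP-D3(BJ)/def2-SVP in the gas phase.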